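`Clc1cccc(/[CH:7]=[S+:5]/[O-:3])c1.C[C:9]#[C:1]C=O`

Before trusting any single figure, a sceptic looks at what is drawn. C7 carries one hydrogen and a phenyl ring bearing chlorine, and it is double-bonded to S5, which holds a formal positive charge, while O3 on sulfur holds a formal negative charge. In the alkyne, C9 carries a methyl group and C1 carries an aldehyde group. The reaction as drawn is `Clc1cccc(/[CH:7]=[S+:5]/[O-:3])c1.C[C:9]#[C:1]C=O>>C[C:9]1=[C:1](C=O)[C@@H:7](c2cccc(Cl)c2)[S:5][O:3]1`. The step drawn here, read from left to right, is a 1,3-dipolar cycloaddition of a sulfine (a thiocarbonyl oxide) to an alkyne.

Two bonds form, C7-C1 and O3-C9, and they close a five-membered ring of C9, C1, C7, S5 and O3. C7-S5 drops to a single bond, and C1-C9, drawn triple in the alkyne, is double in the product. What has to be known next? How high is the barrier, and above what is it counted? Does the figure stay put when the energy method changes?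

A number means little until its convention is fixed. What follows is electronic energy at ωB97M-V/def2-TZVP on geometries from B3LYP-D3(BJ)/def2-SVP in the gas phase wherever nothing else is named, with each barrier counted from the separated molecules. On that footing, the step has a barrier of 15.1 kcal/mol in electronic energy above the separated molecules at ωB97M-V/def2-TZVP//B3LYP-D3(BJ)/def2-SVP in the gas phase.

What happens to that figure when the starting point moves? The same saddle point then carries a barrier of 22.7 kcal/mol in electronic energy above the complex of the two partners at ωB97M-V/def2-TZVP//B3LYP-D3(BJ)/def2-SVP in the gas phase. How far apart do the two zeros lie? Counted from the complex of the two partners the barrier in electronic energy at B3LYP-D3(BJ)/def2-SVP in the gas phase is 11.9 kcal/mol higher than counted from the separated molecules. Keep basis-set superposition in mind: with a double-zeta basis, partners that sit close use each other's basis functions, so the complex and the saddle point both come out a few kcal/mol too low relative to the separated molecules.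

The next thing to test is the energy method, with the structures held fixed. Set side by side, the barrier in electronic energy above the separated molecules in the gas phase, always with the saddle point and the minima on both sides as optimised at B3LYP-D3(BJ)/def2-SVP, comes to 5.3 kcal/mol at B3LYP-D3(BJ)/def2-SVP, 9.9 kcal/mol at M06-2X/6-311+G(d,p), 8.9 kcal/mol at M06-2X/6-31G(d), 12.5 kcal/mol at ωB97X-D/6-311+G(d,p) and 15.1 kcal/mol at ωB97M-V/def2-TZVP. What does each of three methods shift against the level of the geometries? In the first comparison, going from B3LYP-D3(BJ)/def2-SVP to M06-2X/6-31G(d)//B3LYP-D3(BJ)/def2-SVP, in electronic energy in the gas phase, raises the barrier, counted from the separated molecules, by 3.6 kcal/mol. Next, going from B3LYP-D3(BJ)/def2-SVP to M06-2X/6-311+G(d,p)//B3LYP-D3(BJ)/def2-SVP, in electronic energy in the gas phase, raises the barrier, counted from the separated molecules, by 4.6 kcal/mol. Lastly, going from B3LYP-D3(BJ)/def2-SVP to ωB97X-D/6-311+G(d,p)//B3LYP-D3(BJ)/def2-SVP, in electronic energy in the gas phase, raises the barrier, counted from the separated molecules, by 7.2 kcal/mol.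

One question remains: where does the step lead? The path ends with a reaction energy in electronic energy between the minima at the two ends of the path at B3LYP-D3(BJ)/def2-SVP in the gas phase that comes to -58.6 kcal/mol. The same path has a reaction energy in electronic energy between the minima at the two ends of the path at ωB97M-V/def2-TZVP//B3LYP-D3(BJ)/def2-SVP in the gas phase that comes to -52.9 kcal/mol.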